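Which bonds change in the step `C[N+:5](C)([C@H:6](C=O)[CH3:7])[O-:8]>>O=C[CH:6]=[CH2:7].C[N:5](C)[OH:8]`, and what barrier does the calculation give for it? H7-O8 has to form, while H7-C7 and C6-N5 have to break. As drawn, from left to right, this step is a Cope elimination.

The reactant `[CH3:7][C@@H:6](C=O)[N+:5](C)(C)[O-:8]` is an amine oxide. N5 carries the formal positive charge and two methyl groups, and it is bonded to O8, which carries the formal negative charge, and to C6. C6 is a stereocentre and bears a hydrogen, an aldehyde group and the methyl carbon C7, and H7 is one of the three hydrogens on C7. Two molecules stand on the product side. In `[CH2:7]=[CH:6]C=O`, propenal, C7-C6 rises to a double bond, with C7 now a methylene end. In `C[N:5](C)[OH:8]`, a neutral hydroxylamine, O8 now bears the former H7, and N5 has lost its formal charge.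

The class here is one where one molecule passes through the saddle point; the barriers stand above the reactant at its lowest located minimum, and B3LYP-D3(BJ)/def2-SVP supplied energies, geometries and harmonic frequencies, for an ideal gas at 298.15 K and 1 atm. The Gibbs free energy of activation is the electronic barrier plus the changes in zero-point energy and thermal enthalpy, plus the entropy term, which is minus the temperature times the change in entropy. This step's barrier is 11.3 kcal/mol in electronic energy and 7.2 kcal/mol in free energy: a correction of -4.1 kcal/mol. Taken alone the entropy term amounts to -0.2 kcal/mol; with one molecule, translation is kept and rotation nearly so, and what changes is vibration. In the 86 steps counted for this class the median correction is -4.5 kcal/mol, four in five from -5.5 kcal/mol to -3.5 kcal/mol; this step's correction lies inside that range. Expect a further step's barrier in free energy to be its electronic barrier less 4.5 kcal/mol, with a margin of 1.0 kcal/mol, as in at least four of five counted steps of the class. The rule's answer for this step is 6.8 kcal/mol, the calculated barrier 7.2 kcal/mol; they part by 0.4 kcal/mol: inside the margin. With the geometries unchanged, a better level, ωB97M-V/def2-TZVP, gives this step an electronic barrier of 24.1 kcal/mol.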